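Student: When cyclopropanol meets the parent carbodiimide, in what order do the bonds change, and how high is the barrier?

Let us begin with what the drawings show. One reactant is `C1[CH2:5][CH:9]1[OH:4]`, a ring of three carbons. C9 is the ring carbon that carries the hydroxyl group, whose oxygen is O4 and whose hydrogen is H4. C5 is a methylene carbon of the ring, bonded directly to C9. The other reactant is `N=[C:3]=[NH:8]`. Its central carbon C3 is doubly bonded to two nitrogens, and N8 is one of these, bearing a hydrogen of its own. The product is `[H]/N=[C:3](/[NH2:8])[CH2:5]C[CH:9]=[O:4]`, an open chain with an aldehyde at one end and an amidine at the other. Comparing the two sides gives the list of changes. C5-C3 forms and N8-H4 forms. C5-C9 breaks, which opens the ring, and O4-H4 breaks. C9-O4 rises to a double bond, and C3-N8 drops to a single bond. The reacting atoms H4, O4, C9, C5, C3 and N8 make up a ring of six in the transition state.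

What would one expect from the structures alone? A forecaster reasoned that the hydroxyl proton is the most mobile part of the system. It reasoned that a partial shift of the proton toward nitrogen would build alkoxide character on oxygen, and that this would loosen the ring bond and push the ring carbon onto the central carbon of the carbodiimide. The bond from nitrogen to the proton was therefore expected to change before the bond from oxygen to the proton gave way. With the proton moved and the ring only partly open at the saddle point, the forecaster expected a central transition state. The forecaster thought that the lag of the carbon skeleton would give the path two stages under a single barrier. For the height, the forecaster argued that ring opening and the electrophilic central carbon should help, while the absence of any outside acid or base and the cleavage of a carbon-carbon bond should cost energy.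

Now we walk along the path, and two conventions come first. For the energies, barriers are counted from the complex of the two partners; unless something else is named they are given in electronic energy, in the gas phase, at B3LYP-D3(BJ)/def2-SVP. For the bonds, by bond order is meant the Wiberg bond order in the IAO basis.

Where is the top of the climb? The calculation finds that the transition state lies at 39% of the stretch of the path in which the bonds change. Look there at the ring bond and at the proton between O4 and N8: at 39% of the stretch of the path in which the bonds change the electronic energy at B3LYP-D3(BJ)/def2-SVP in the gas phase is 45.2 kcal/mol above the complex of the two partners, with C5-C3 at 2.25 Å (bond order 0.29), N8-H4 at 1.67 Å (0.20), C5-C9 at 2.05 Å (0.47), O4-H4 at 1.03 Å (0.66). The forecast that the proton would have moved by the saddle point does not hold: H4 is still on O4. On the position of the saddle point, the blind forecast that the transition state would be central does not hold: judged by how far the bond changes have come, the transition state is early.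

How high is that? The calculation gives a barrier of 45.2 kcal/mol in electronic energy above the complex of the two partners at B3LYP-D3(BJ)/def2-SVP in the gas phase. With the second functional on the same geometry it gives a barrier of 51.6 kcal/mol in electronic energy above the complex of the two partners at ωB97M-V/def2-TZVP//B3LYP-D3(BJ)/def2-SVP in the gas phase. On the height, the blind forecast of 32.0 kcal/mol for the barrier in electronic energy above the complex of the two partners at B3LYP-D3(BJ)/def2-SVP in the gas phase came out 13.2 kcal/mol too low.

Beyond the top, the thing to watch is where H4 now sits and what has become of the new carbon-carbon contact: at 74% of the stretch of the path in which the bonds change the electronic energy at B3LYP-D3(BJ)/def2-SVP in the gas phase is 1.8 kcal/mol above the complex of the two partners, with C5-C3 at 1.90 Å (bond order 0.80), N8-H4 at 1.02 Å (0.78), C5-C9 at 2.21 Å (0.08), O4-H4 at 1.62 Å (0.12).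

That leaves the sequence. According to the calculation, along the path C5-C9 changes before N8-H4, and along the path C5-C9 changes before O4-H4. The forecast that the carbon skeleton would lag behind the proton therefore does not hold. For the two bonds to the proton, the blind forecast that N8-H4 would change before O4-H4 along the path does not hold: along the path O4-H4 and N8-H4 change together. On the shape of the path, the forecast that the path would run in two stages does not hold: the path runs in one stage.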